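Study notes, one step. The forecaster had the drawn structures, the bonds that change, the level of theory, the medium and the question, and it saw no number of the calculation. The step as drawn: `O[O:8][CH:3](O)[CH2:4][OH:7]>>O[O:8][CH2:4][CH:3](O)[OH:7]`.

Reading the left side: C3 carries a hydroperoxyl group through O8, a hydroxyl group and a hydrogen, and C4 is a methylene end that carries the hydroxyl oxygen O7. Reading the right side: O8 now sits on C4, and C3 carries two hydroxyl groups. C3-O7 and C4-O8 form, while C3-O8 and C4-O7 break. The reacting atoms C3, C4, O7 and O8 make a ring of four atoms, so the two oxygens trade carbons across that ring.

From these structures the forecaster reasoned that this swap would have very little electronic help. The forecaster argued that no pi system and no lone-pair assistance would be available, but was mistaken about the latter: the hydroxyl oxygen on C3 and both migrating oxygens carry lone pairs that can assist. Both carbons would have to be partly bonded to both oxygens at once. The forecaster pictured long, weak partial bonds around the ring. The second hydroxyl on C3 might make that carbon somewhat carbocation-like as its bond to O8 stretches, and the hydroperoxyl group should be a reasonable leaving oxygen. The forecaster judged that the need to run both migrations through one ring would largely cancel such an advantage. With a swap this symmetric, a central transition state was expected. The breaking C4-O7 and the forming C4-O8 should be of nearly equal length, and both should be stretched well beyond a normal carbon-oxygen bond. The forecaster reasoned that strong sigma bonds would be breaking with little compensating bonding at the saddle point. The forecaster expected a barrier in the range of the strongest carbon-oxygen dissociation, somewhat reduced by the partial formation of the new bonds.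

Now the calculation. The level is ωB97M-V/def2-TZVP//B3LYP-D3(BJ)/def2-SVP in the gas phase and the energies are given in electronic energy, unless something else is named; a barrier is counted from the minimum at the reactant end of the path. For the climb over the ring, the calculation gives a 75.3 kcal/mol barrier in electronic energy above the minimum at the reactant end of the path at ωB97M-V/def2-TZVP//B3LYP-D3(BJ)/def2-SVP in the gas phase. The blind forecast of 65.0 kcal/mol for the barrier in electronic energy above the minimum at the reactant end of the path at ωB97M-V/def2-TZVP//B3LYP-D3(BJ)/def2-SVP in the gas phase lies 10.3 kcal/mol under the calculated value. For the step as a whole there is a 0.3 kcal/mol reaction energy in electronic energy between the minima at the two ends of the path at ωB97M-V/def2-TZVP//B3LYP-D3(BJ)/def2-SVP in the gas phase.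

Next, the geometry, carbon by carbon. On C4, the bond that breaks opens with a C4-O7 distance of 1.41 Å at the reactant end of the path. The bond that forms there closes with a C4-O8 distance of 1.41 Å at the product end of the path. Between those two ends lies the saddle point, and C4 is still the carbon to look at. The optimised structure has a C4-O8 distance of 2.05 Å at the transition state. The forecast of 2.00 Å for C4-O8 is 0.05 Å shorter than the calculated value and counts as a hit. The other bond on that carbon comes in at a C4-O7 distance of 1.74 Å. The forecast of 1.95 Å for C4-O7 is 0.21 Å longer than the calculated value.

Over to C3. The bond that breaks on this carbon has a C3-O8 distance of 1.41 Å at the reactant end of the path, set against a C3-O8 distance of 2.39 Å at the transition state. The bond that forms on it has a C3-O7 distance of 1.90 Å, set against a C3-O7 distance of 1.39 Å at the product end of the path.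

The motion across the top comes next. The calculation finds a single imaginary frequency of 692i cm-1. C4-O8 makes up 42% of the stretching of the four forming and breaking bonds in the imaginary mode, and C4-O7 makes up 40% of the stretching of the four forming and breaking bonds in the imaginary mode.

Lengths alone leave open how far each bond has come, so bond orders are the next thing to read. For these and for the charges, the bond orders are of Wiberg's kind, in the IAO basis and the charges are IAO charges, at B3LYP-D3(BJ)/def2-SVP. The bond order of C3-O8 at the transition state, 0.10, is smaller than that of C4-O7, 0.55, and the bond order of C3-O7 at the transition state, 0.39, is larger than that of C4-O8, 0.30. As a share of the whole change, C3-O8 has covered 92% of the way to its product bond order at the transition state, while C4-O7 has covered 46% of the way to its product bond order. On the forming pair, C3-O7 has covered 37% of the way to its product bond order, and C4-O8 has covered 29% of the way to its product bond order. O8 carries a charge of -0.23 e on O8 at the reactant end of the path, set against a charge of -0.48 e on O8 at the transition state. As for timing, along the path C3-O8 changes before C4-O7, and along the path C3-O7 and C4-O8 change together. Along the path the bonds change in one stage. The four bonds also come with a synchronicity of 0.73 at the transition state. The four forming and breaking bonds have made 51% of their change in bond order on average at the transition state. The blind forecast that the transition state would be central holds: the transition state is central.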